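`c1coc(-c2ccc[c:1]([N+:4]#[C-:6])c2)c1`

Notes to self on this one. C1 is a carbon of a benzene ring and carries the isocyano group through N4, with C6 as the terminal carbon. As drawn, N4 has a formal plus charge and C6 a formal minus. A furan ring sits on the same benzene ring, meta to C1. The whole step: `c1coc(-c2ccc[c:1]([N+:4]#[C-:6])c2)c1>>c1coc(-c2ccc[c:1]([C:6]#[N:4])c2)c1`.

The step drawn here, read from left to right, is a rearrangement of an isocyanide to a nitrile.

C1-C6 forms and C1-N4 breaks, while N4 and C6 stay joined. The formal charges are gone in the product, and the furan ring is drawn unchanged on both sides.

The forecaster pictured C1 moving from N4 to C6 in one motion, through a bridged arrangement with C1, N4 and C6 all bonded to one another. The forecaster reasoned that C1-N4 would have to stretch a lot before C1-C6 was formed enough. The forecaster thought the aryl ring should help the bridged geometry. The meta furan should matter little for the barrier, and it should leave the reaction energy essentially untouched. The forecaster expected the step to run downhill, since a nitrile with a proper carbon-carbon single bond should lie under the charge-separated isocyanide.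

Time for energies. What follows is electronic energy at ωB97M-V/def2-TZVP on geometries from B3LYP-D3(BJ)/def2-SVP in the gas phase wherever nothing else is named, with each barrier counted from the reactant at its lowest located minimum.

For the climb to the saddle point, the calculation has a barrier of 37.2 kcal/mol in electronic energy above the reactant at its lowest located minimum at ωB97M-V/def2-TZVP//B3LYP-D3(BJ)/def2-SVP in the gas phase. The blind forecast of 38.0 kcal/mol for the barrier in electronic energy above the reactant at its lowest located minimum at ωB97M-V/def2-TZVP//B3LYP-D3(BJ)/def2-SVP in the gas phase lies 0.8 kcal/mol over the calculated value and counts as a hit.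

The nitrile end of the step comes next. Here the calculation arrives at a reaction energy in electronic energy between the separate, relaxed molecules of the two sides at ωB97M-V/def2-TZVP//B3LYP-D3(BJ)/def2-SVP in the gas phase that comes to -19.7 kcal/mol. The blind forecast of -22.0 kcal/mol for the reaction energy in electronic energy between the separate, relaxed molecules of the two sides at ωB97M-V/def2-TZVP//B3LYP-D3(BJ)/def2-SVP in the gas phase lies 2.3 kcal/mol under the calculated value.

Where does the count start? One molecule goes in here, so the question concerns that molecule alone. Its path has a starting point of its own, and from there the calculation reports a barrier of 37.2 kcal/mol in electronic energy above the minimum at the reactant end of the path at ωB97M-V/def2-TZVP//B3LYP-D3(BJ)/def2-SVP in the gas phase.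

Now the level, on unchanged geometries. On the geometries optimised at B3LYP-D3(BJ)/def2-SVP, the saddle point's and those of the minima on both sides, the barrier in electronic energy above the reactant at its lowest located minimum in the gas phase comes to 42.2 kcal/mol at B3LYP-D3(BJ)/def2-SVP, 38.8 kcal/mol at B3LYP/6-31G(d), 39.4 kcal/mol at B3LYP-D3(BJ)/def2-TZVP, 38.0 kcal/mol at PBE0-D3(BJ)/def2-TZVP and 37.2 kcal/mol at ωB97M-V/def2-TZVP.

Each alternative can also be set against the level the geometries came from. First, in electronic energy in the gas phase, the change from B3LYP-D3(BJ)/def2-SVP to B3LYP/6-31G(d)//B3LYP-D3(BJ)/def2-SVP lowers the barrier, counted from the reactant at its lowest located minimum, by 3.4 kcal/mol. Staying with the same comparison, in electronic energy in the gas phase, the change from B3LYP-D3(BJ)/def2-SVP to B3LYP-D3(BJ)/def2-TZVP//B3LYP-D3(BJ)/def2-SVP lowers the barrier, counted from the reactant at its lowest located minimum, by 2.8 kcal/mol. And for the third alternative, in electronic energy in the gas phase, the change from B3LYP-D3(BJ)/def2-SVP to PBE0-D3(BJ)/def2-TZVP//B3LYP-D3(BJ)/def2-SVP lowers the barrier, counted from the reactant at its lowest located minimum, by 4.2 kcal/mol.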